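The question is how high the barrier of the step `O=[S@@:1](c1ccccc1)[O:9][CH2:3][C:2](C(F)F)=[CH2:6]>>O=[S:1](c1ccccc1)([CH2:6][C:2](C(F)F)=[CH2:3])=[O:9]` lies, and how far that number differs from one level of theory to the next.

The bond C6-S1 has to form and the bond C3-O9 has to break. In the reactant, S1 carries the phenyl ring, one doubly bonded oxygen and O9. From O9 the chain runs through the methylene carbon C3 to C2, which bears the difluoromethyl group and the double bond to the methylene end C6. In the product, S1 is bonded to C6 and carries two doubly bonded oxygens, one of them O9. C6-C2 drops to a single bond, C2-C3 rises to a double bond, and O9-S1 gains double-bond character. The phenyl ring stays on S1 and the difluoromethyl group stays on C2. S1 is a stereocentre as drawn in the reactant, and with two like oxygens it is none in the product. The step drawn here, read from left to right, is a [2,3] rearrangement of an allyl sulfinate to an allyl sulfone.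

The saddle point and the minima on both sides were optimised at B3LYP-D3(BJ)/def2-SVP, and at the saddle point the reacting atoms S1, O9, C3, C2 and C6 form a ring of five atoms. The two other levels, B3LYP-D3(BJ)/def2-TZVP and ωB97X-D/6-311+G(d,p), are single points on those geometries. Three questions are open. How high is the saddle point above the reactant at each level? On which side of the reactant does the product lie at each level? And how far does each single-point barrier stand from that of the optimisation level?

The setting, unless another is named: electronic energy, B3LYP-D3(BJ)/def2-SVP, the gas phase, with a barrier measured from the reactant at its lowest located minimum. To get from the reactant to the saddle point, the molecule has to pass a barrier that comes to 37.0 kcal/mol above the reactant at its lowest located minimum, in electronic energy at B3LYP-D3(BJ)/def2-SVP in the gas phase. With the basis set exchanged, the step carries a barrier that comes to 29.9 kcal/mol above the reactant at its lowest located minimum, in electronic energy at B3LYP-D3(BJ)/def2-TZVP//B3LYP-D3(BJ)/def2-SVP in the gas phase. The third level, which differs in both functional and basis set, assigns the step a barrier that comes to 40.9 kcal/mol above the reactant at its lowest located minimum, in electronic energy at ωB97X-D/6-311+G(d,p)//B3LYP-D3(BJ)/def2-SVP in the gas phase.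

Now the two ends of the step, the minima of reactant and product. The optimisation level gives a reaction energy of 2.9 kcal/mol between the reactant and the product, each at its lowest located minimum, in electronic energy at B3LYP-D3(BJ)/def2-SVP in the gas phase. For the second level the figure is a reaction energy of -11.7 kcal/mol between the reactant and the product, each at its lowest located minimum, in electronic energy at B3LYP-D3(BJ)/def2-TZVP//B3LYP-D3(BJ)/def2-SVP in the gas phase. The third level comes out with a reaction energy of -2.3 kcal/mol between the reactant and the product, each at its lowest located minimum, in electronic energy at ωB97X-D/6-311+G(d,p)//B3LYP-D3(BJ)/def2-SVP in the gas phase.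

That leaves the distance of each single-point barrier from the barrier of the optimisation level, taken in the same sequence of levels. Set against B3LYP-D3(BJ)/def2-SVP, B3LYP-D3(BJ)/def2-TZVP//B3LYP-D3(BJ)/def2-SVP lowers the barrier, counted from the reactant at its lowest located minimum, by 7.1 kcal/mol; both barriers are in electronic energy in the gas phase. Set against B3LYP-D3(BJ)/def2-SVP, ωB97X-D/6-311+G(d,p)//B3LYP-D3(BJ)/def2-SVP raises the barrier, counted from the reactant at its lowest located minimum, by 3.9 kcal/mol; both barriers are in electronic energy in the gas phase. Outside that comparison, for steps of this kind the more reliable ωB97M-V/def2-TZVP puts the reaction energy about 9 kcal/mol lower than ωB97X-D/6-311+G(d,p) does, which would make it about -11 kcal/mol for this step. ωB97M-V/def2-TZVP also gives this step a barrier of 37.4 kcal/mol.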